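Question: for the addition `C[CH:4]=[N+:5]=[N-:7].C[C:9]([N+](=O)[O-])=[CH2:1]>>C[C@@H:4]1[N:5]=[N:7][C@@:9](C)([N+](=O)[O-])[CH2:1]1`, describe how the two new bonds develop along the computed path, where the transition state lies and how high the barrier is.

Start with what the drawn structures show. The first reactant, `C[CH:4]=[N+:5]=[N-:7]`, is a chain of three reacting atoms: C4 carries a methyl group and a hydrogen, N5 in the middle bears the formal positive charge, and the terminal N7 bears the formal negative charge. The second reactant, `C[C:9]([N+](=O)[O-])=[CH2:1]`, is an alkene. Its carbon C9 carries both a methyl group and the nitro group, while C1 is an unsubstituted methylene end. In the product `C[C@@H:4]1[N:5]=[N:7][C@@:9](C)([N+](=O)[O-])[CH2:1]1` a ring of five atoms has been closed, with C4 joined to C1 and N7 joined to C9. Two bonds form: C4-C1 is a new bond between the two carbons that bear hydrogen, and N7-C9 is a new bond to the carbon that holds the methyl and nitro groups. The double bond C4-N5 drops to a single bond, and the alkene bond C1-C9 drops to a single bond as well. In the product the formal charges on the two nitrogen atoms are gone, and both C4 and C9 have become stereocentres.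

Three things are open. How do the two new bonds stand relative to one another on the way? Where on the path does the transition state lie? How high is the barrier?

Two conventions are needed to follow the path. For the energies, energies are given in electronic energy at B3LYP-D3(BJ)/def2-SVP in the gas phase, unless something else is named, and a barrier is counted from the complex of the two partners. For the bonds, by bond order is meant the Wiberg bond order in the IAO basis.

The place to look on the reactant side of the path is the pair of gaps that have to close, one at the methylene end and one at the substituted carbon. In the calculation, 25% into the stretch of the path in which the bonds change, the electronic energy at B3LYP-D3(BJ)/def2-SVP in the gas phase stands at 8.6 kcal/mol above the complex of the two partners; C4-C1 is 2.29 Å long (bond order 0.25), N7-C9 is 2.55 Å long (0.12).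

Next comes the position of the saddle point, where the reacting atoms form a ring of five atoms. On the computed path, the transition state lies at 33% of the stretch of the path in which the bonds change. The climb to this point is a barrier in electronic energy above the complex of the two partners at B3LYP-D3(BJ)/def2-SVP in the gas phase that comes to 9.3 kcal/mol. A single-point energy on the same geometry yields a barrier in electronic energy above the complex of the two partners at ωB97M-V/def2-TZVP//B3LYP-D3(BJ)/def2-SVP in the gas phase that comes to 11.2 kcal/mol.

Beyond the saddle point the thing to watch is again the same pair of contacts, now close to the product end, where the ring is drawn with ordinary single bonds at both places. Here the optimised path shows that 99% into the stretch of the path in which the bonds change, the electronic energy at B3LYP-D3(BJ)/def2-SVP in the gas phase stands at 25.7 kcal/mol below the complex of the two partners; C4-C1 is 1.55 Å long (bond order 0.97), N7-C9 is 1.66 Å long (0.84).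

That leaves the question of the sequence of the two bond formations, and the computed bond orders settle it: along the path N7-C9 lags behind C4-C1.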